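Let us begin with the bonds, and you can follow them on the labelled equation `N[C:8](=[CH2:5])/[C:7](O)=[CH:3]/O>>N[C:8]1=[C:7](O)[CH:3](O)[CH2:5]1`. One new bond is made: C3-C5 forms, joining the methylene end C5 to the carbon C3 that carries a hydroxyl group. No bond breaks outright. What else has to change? C7-C3 drops to a single bond, C8-C5 drops to a single bond, and C7-C8 rises to a double bond. You can read all of this off the drawings. The starting material `[CH2:5]=[C:8](N)/[C:7](O)=[CH:3]/O` is an open chain in which C5, C8, C7 and C3 stand in a row, with the amino group on C8 and a hydroxyl group on C7. In `NC1=C(O)C(O)C1` the same four carbons make up a four-membered ring.

And at the saddle point? There the reacting atoms C3, C5, C8 and C7 form a ring of four atoms.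

Now to the energies, and you need a convention for them. Here it is: unless something else is named, an energy here is an electronic energy at B3LYP-D3(BJ)/def2-SVP in the gas phase, and a barrier is counted from the minimum at the reactant end of the path. The saddle point and the minima on both sides of it were optimised at B3LYP-D3(BJ)/def2-SVP; each further level is a single point on those structures.

Two questions are open, and you may keep them in mind as we go. How high is the climb from the open chain to the saddle point? And by how much does that number move when the level is changed?

Take the geometry's own level to start with. The calculation finds a barrier of 36.6 kcal/mol in electronic energy above the minimum at the reactant end of the path at B3LYP-D3(BJ)/def2-SVP in the gas phase. For the ring closure as a whole it finds a reaction energy in electronic energy between the minima at the two ends of the path at B3LYP-D3(BJ)/def2-SVP in the gas phase that comes to 10.3 kcal/mol.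

What do you get when the dispersion correction is left off and all else is kept? You get a barrier of 36.5 kcal/mol in electronic energy above the minimum at the reactant end of the path at B3LYP/def2-SVP//B3LYP-D3(BJ)/def2-SVP in the gas phase. Set against the starting level, in electronic energy in the gas phase, the change from B3LYP-D3(BJ)/def2-SVP to B3LYP/def2-SVP//B3LYP-D3(BJ)/def2-SVP moves the barrier, counted from the minimum at the reactant end of the path, by 0.0 kcal/mol, which counts as about the same. The ring closure then has a reaction energy in electronic energy between the minima at the two ends of the path at B3LYP/def2-SVP//B3LYP-D3(BJ)/def2-SVP in the gas phase that comes to 9.8 kcal/mol.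

Next you change both the functional and the basis set. The single points yield a barrier of 38.4 kcal/mol in electronic energy above the minimum at the reactant end of the path at M06-2X/def2-TZVP//B3LYP-D3(BJ)/def2-SVP in the gas phase. As for the shift, in electronic energy in the gas phase, the change from B3LYP-D3(BJ)/def2-SVP to M06-2X/def2-TZVP//B3LYP-D3(BJ)/def2-SVP raises the barrier, counted from the minimum at the reactant end of the path, by 1.9 kcal/mol. Beside it stands a reaction energy in electronic energy between the minima at the two ends of the path at M06-2X/def2-TZVP//B3LYP-D3(BJ)/def2-SVP in the gas phase that comes to 8.0 kcal/mol.

One level remains, with the same basis set as the one just seen. What does it give for the barrier? The result is a barrier of 37.0 kcal/mol in electronic energy above the minimum at the reactant end of the path at ωB97M-V/def2-TZVP//B3LYP-D3(BJ)/def2-SVP in the gas phase. The two ends of the path are separated by a reaction energy in electronic energy between the minima at the two ends of the path at ωB97M-V/def2-TZVP//B3LYP-D3(BJ)/def2-SVP in the gas phase that comes to 6.6 kcal/mol. And the shift of the barrier against the level of the geometry? Here, in electronic energy in the gas phase, the change from B3LYP-D3(BJ)/def2-SVP to ωB97M-V/def2-TZVP//B3LYP-D3(BJ)/def2-SVP moves the barrier, counted from the minimum at the reactant end of the path, by 0.4 kcal/mol, which counts as about the same.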